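Every atom keeps its partners on both sides of this step, and the drawing at the end is the drawing at the start. A student asks: how much energy does it take to swing one ring past the other here?

Start with the molecule: `[cH:7]1ccc[c:5]([c:4]1-[c:8]1[n:6]c(-c2ccncc2)s[c:2]1C(=[O:9])OCC)[OH:3]`. The moving part is the single bond C8-C4, which joins the ring holding sulfur to the benzene ring carrying the hydroxy group. A pyridine ring sits on the far side of the ring holding sulfur, and an ethyl ester sits on C2. No bond forms or breaks: this is the passage of two linked aromatic rings through one plane. Next to the axis, C2 bears an acyl carbon, N6 is bare, C5 bears a hydroxy group and C7 bears a hydrogen. OrbMol v2 (a neural network potential) gave both geometries and energies. In the flat form C2 lines up with C7, and N6 with C5.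

A forecaster took the hydroxy group on C5 as the key: with N6 facing C5, H3 could reach the lone pair of N6 and close a hydrogen-bonded ring that also kept the two aromatic rings conjugated, and the start was pictured as that almost flat form. On the other side, the forecaster judged the contact between the ester and H7 mild, as the ring holding sulfur splays its substituents outward, with O9 perhaps accepting a weak contact from H7 and the ester free to turn out of plane. Only a faint residual twist was foreseen, held down by the strong hydrogen bond to N6. Turning about C8-C4 was thought to stretch and then break that bond and to remove the conjugation step by step, with the cost peaking near the perpendicular region or, if the path had to pass the opposite flat arrangement, where the hydroxy side met the ester and H7 met N6. In that crowded form the hydroxy group could rotate and bond to O9, recovering part of the loss. The forecaster added up the lost bond to nitrogen and some conjugation, took away this recovery, and settled on a figure from that sum.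

Now the calculation. The potential approximates ωB97M-V/def2-TZVPD. The twist about C8-C4 goes from about 35° through 3° at the transition state to about 35°. The guess of 10° for the twist at the start was about 25° too narrow. The torsion C2-C8-C4-C5 is 175° at the transition state. A second flat form, C2 beside C5, was left out. The atoms to follow now are O9 on the ester and H3 on the hydroxy group. Where C2 passes C7, O9···H7 closes to 1.97 Å at the saddle. Where N6 passes C5, the nearest approach is N6···H3 at 1.70 Å. The guess that this hydrogen bond would break, with the cost peaking near the perpendicular or at the opposite flat form, did not hold for this path. At the transition state C8-C4 reads 1.48 Å; it is 1.47 Å in the first minimum and 1.47 Å in the second minimum. The angle N6-C8-C4 is 118° in the first minimum, 116° in the transition structure and 118° in the second minimum.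

Gas-phase electronic energy is meant, measured from the starting form. The answer to the student is a barrier of 2.1 kcal/mol. The barrier comes from a single initial conformer. End minus start comes to 0.0 kcal/mol, and the two count as level. The guess for the barrier, 10.5 kcal/mol, came out 8.4 kcal/mol too high.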